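The reactant `C=[C:1](C)[O:3][C:8](=C)[O:9]C` is an acetal-like array built on one carbon. C8 carries a terminal methylene group and two oxygen atoms, O3 and O9. O9 bears a methyl group. O3 is joined to C1, and C1 in turn carries a methyl group and a methylene group of its own. With labels the step is written `C=[C:8]([O:3][C:1](=C)C)[O:9]C>>C=[C:1](C)[O:9]C.C=[C:8]=[O:3]`. Read from the drawing, C1-O9 forms, while C1-O3 breaks and C8-O9 breaks. C1 thus exchanges one oxygen for the other and leaves as part of `C=[C:1](C)[O:9]C`, and what remains of C8 and O3 departs as `C=[C:8]=[O:3]`. The reacting atoms C1, O3, C8 and O9 close a ring of four atoms at the transition state.

What would one expect from these structures alone? The forecaster reasoned that no charges are separated in the drawn exchange, so the path should pass through one cyclic saddle point with no intermediate. The forecaster argued that overlap in so small a ring should be poor, and it thought that the cumulene product should lie above the reactant in energy. The forecaster concluded that the barrier should be high and settled on a value for it. The forecaster pictured the departure of O3 from C1 as the driving motion, because the link between C8 and O3 should tighten as O3 pulls away. It reasoned that O9 would swing onto C1 only afterwards. The forecaster inferred that an energy-consuming step should have a saddle point close to the products.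

Two conventions are needed for what comes next. For the energies, energies are given in electronic energy at B3LYP-D3(BJ)/def2-SVP in the gas phase, unless something else is named, and a barrier is counted from the minimum at the reactant end of the path. For the bonds, charges are IAO charges and bond orders are Wiberg bond orders in the IAO basis.

The place to begin is the reactant end, where the gap between C1 and the methoxy oxygen is the thing to look at: 3% into the stretch of the path in which the bonds change, the electronic energy at B3LYP-D3(BJ)/def2-SVP in the gas phase stands at 19.4 kcal/mol above the minimum at the reactant end of the path; C1-O9 is 2.19 Å long (bond order 0.04), C1-O3 is 1.47 Å long (0.91), C8-O9 is 1.35 Å long (1.02).

The next question is where the top of the profile lies. In the calculation, the transition state lies at 43% of the stretch of the path in which the bonds change. The climb to it appears as a barrier in electronic energy above the minimum at the reactant end of the path at B3LYP-D3(BJ)/def2-SVP in the gas phase that comes to 61.4 kcal/mol. A single-point refinement on the same geometry yields a barrier in electronic energy above the minimum at the reactant end of the path at ωB97M-V/def2-TZVP//B3LYP-D3(BJ)/def2-SVP in the gas phase that comes to 62.1 kcal/mol. On the height, the blind forecast of 45.0 kcal/mol for the barrier in electronic energy above the minimum at the reactant end of the path at B3LYP-D3(BJ)/def2-SVP in the gas phase lies 16.4 kcal/mol under the calculated value. Regarding the position of the saddle point, the blind forecast that the transition state would be late does not hold: judged by how far the bond changes have come, the transition state is central.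

Beyond the top, attention turns to the link that still ties the methoxy oxygen to the nascent ketene carbon, and to what is left of the contact between C1 and O3: 76% into the stretch of the path in which the bonds change, the electronic energy at B3LYP-D3(BJ)/def2-SVP in the gas phase stands at 35.1 kcal/mol above the minimum at the reactant end of the path; C1-O9 is 1.44 Å long (bond order 0.91), C1-O3 is 2.34 Å long (0.02), C8-O9 is 1.79 Å long (0.35).

Do the two breaking bonds go as one? The computed bond orders show that along the path C8-O9 lags behind C1-O3. The pair at C1 is a separate matter: the blind forecast that C1-O3 would change before C1-O9 along the path stays open: the calculation does not settle it. The forecast that the path would run in one stage holds: the path runs in one stage.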